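Student: What happens when this sulfur ring opens, and how much energy does it take?

Tutor: The bonds to be made and broken come straight from the drawing, `c1ccc(O[C@H:9]2[CH:7]=[CH:1][S:8]2)cc1>>c1ccc(O/[CH:9]=[CH:7]/[CH:1]=[S:8])cc1`. S8-C9 breaks, and no link appears between two atoms that were unconnected. The reactant is a four-membered ring containing one sulfur atom. S8 is bonded to C1 and C9, C1 is double-bonded to C7, and C7 is joined to C9. The phenoxy group stands on C9, at one end of the bond that breaks. Now read the product along its chain: S8-C1 rises to a double bond, C7-C9 rises to a double bond, and C1-C7 drops to a single bond. As drawn, from left to right, this step is a four-electron ring opening of a 2H-thiete.

All of this comes from the drawing alone, which leaves several things open. By bond order is meant the Wiberg bond order in the IAO basis, by charge the IAO charge, at B3LYP-D3(BJ)/def2-SVP. How long is the breaking bond at the transition state, and how far has it travelled? What has happened meanwhile to the other three bonds? The geometry along the path has S8-C9 measuring 1.96 Å at the reactant end of the path and S8-C9 measuring 2.48 Å at the transition state. For the ring bond, the calculation finds S8-C9 with a bond order of 0.48, and S8-C9 has covered 52% of the way to its product bond order. Of the other bonds, the same structure has S8-C1 with a bond order of 1.33, C7-C9 with a bond order of 1.20 and C1-C7 with a bond order of 1.62.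

Which of the two atoms of the breaking bond takes up electrons as it stretches? The charges are 0.04 e on S8 at the reactant end of the path and -0.15 e on S8 at the transition state. The other end of that bond carries 0.06 e on C9 at the reactant end of the path and 0.16 e on C9 at the transition state.

Where between reactant and product does this structure lie, and do the bonds move in one go? In the computed path, the transition state is central, and along the path the bonds change in one stage.

Now for your question about the energy. Energies are given in electronic energy at ωB97M-V/def2-TZVP//B3LYP-D3(BJ)/def2-SVP in the gas phase and a barrier is counted from the minimum at the reactant end of the path, unless something else is named. How high is the climb? The calculation gives a barrier of 12.5 kcal/mol above the minimum at the reactant end of the path, in electronic energy at ωB97M-V/def2-TZVP//B3LYP-D3(BJ)/def2-SVP in the gas phase. And where does the step end? The open-chain product closes the path with a reaction energy of -8.2 kcal/mol between the minima at the two ends of the path, in electronic energy at ωB97M-V/def2-TZVP//B3LYP-D3(BJ)/def2-SVP in the gas phase.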